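How high is the barrier for opening this sulfur ring, and how close did a forecast from the structures alone come?

Begin with what the forecaster could see, and what not. It had the structures, the bonds that change, the level, the medium and the question, and it had no number of the calculation. The drawing was this: `COC(OC)[C:3]1=[CH:2][CH2:9][S:1][CH:5]=[CH:4]1>>COC(OC)/[C:3]([CH:2]=[CH2:9])=[CH:4]/[CH:5]=[S:1]`.

Let us read that drawing slowly. The left-hand structure holds a ring of six atoms. Sulfur S1 stands in it between the saturated carbon C9 and the carbon C5. Going on from C9, the ring runs through C2, C3 and C4 back to C5, with double bonds drawn at C2-C3 and C4-C5. C3 also carries a carbon with two methoxy groups on it. On the right the ring has gone. S1-C9 breaks. C9-C2, C3-C4 and S1-C5 each rise to a double bond, while C2-C3 and C4-C5 each drop to a single bond. Sulfur ends as the end of a chain, doubly bound to C5.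

The step drawn here, read from left to right, is a six-electron ring opening of a 2H-thiopyran, in which the bond from sulfur to the saturated ring carbon breaks, to an open-chain thiocarbonyl compound with a cis middle double bond.

Now follow the forecaster's thinking on the energy. The forecaster reasoned that the group on C3 would have only a weak electronic effect, since its carbon would merely see a double bond migrate. The forecaster thought that C9 and C5 carried nothing strongly donating or withdrawing, so no push-pull assistance should lower the barrier. The forecaster judged the new thioaldehyde pi bond a poor exchange for the lost carbon-sulfur sigma bond, so the open form should lie above the ring. The forecaster inferred its barrier from that uphill balance.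

Then come the geometry and the position of the saddle point. The forecaster expected S1-C9 to be stretched well past a normal length yet still in bonding contact, since the electron shift would be concerted and the sulfur large and soft. The forecaster reasoned that this bond would be only partly broken while the pi shifts would be partway done. The forecaster concluded that a mildly uphill step should put the transition state near the middle of the path.

Now we can turn to the calculation. Before any energy, here is the convention: what follows is electronic energy at ωB97M-V/def2-TZVP on geometries from B3LYP-D3(BJ)/def2-SVP in the gas phase, with each barrier counted from the reactant at its lowest located minimum, wherever nothing else is named.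

Start with the two ends of the step, where the calculation places a reaction energy of 19.3 kcal/mol between the reactant and the product, each at its lowest located minimum, in electronic energy at ωB97M-V/def2-TZVP//B3LYP-D3(BJ)/def2-SVP in the gas phase.

Does a surrounding medium change the climb between them? Going from the gas phase to the SMD (solvation model based on density) continuum model of acetonitrile at B3LYP-D3(BJ)/def2-SVP, in electronic energy, moves the barrier, counted from the reactant at its lowest located minimum, by 0.1 kcal/mol: the two values count as about the same. Going from the gas phase to the SMD (solvation model based on density) continuum model of toluene at B3LYP-D3(BJ)/def2-SVP, in electronic energy, moves the barrier, counted from the reactant at its lowest located minimum, by 0.0 kcal/mol: the two values count as about the same.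

Next comes the height of the climb itself, level by level. Keeping the structures of the saddle point and of the minima on both sides as B3LYP-D3(BJ)/def2-SVP gave them, the barrier in electronic energy above the reactant at its lowest located minimum in the gas phase is 23.5 kcal/mol at B3LYP-D3(BJ)/def2-SVP, 22.8 kcal/mol at B3LYP/6-31G(d), 29.1 kcal/mol at PBE0-D3(BJ)/def2-TZVP, 30.6 kcal/mol at ωB97X-D/def2-TZVP and 31.4 kcal/mol at ωB97M-V/def2-TZVP. The blind forecast of 32.0 kcal/mol for the barrier in electronic energy above the reactant at its lowest located minimum at ωB97M-V/def2-TZVP//B3LYP-D3(BJ)/def2-SVP in the gas phase came out 0.6 kcal/mol too high, which counts as a hit.

The path runs in one stage.

Now look at the breaking bond in the optimised structures, which run from an S1-C9 distance of 1.84 Å at the reactant end of the path to an S1-C9 distance of 2.60 Å at the transition state. The forecast of 2.25 Å for S1-C9 came out 0.35 Å too short.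

For the electrons we need one more convention: charges are IAO charges and bond orders are Wiberg bond orders in the IAO basis, at B3LYP-D3(BJ)/def2-SVP.

On the two atoms of the breaking bond, the calculation has S1 with a charge of 0.17 e at the reactant end of the path and C9 with a charge of -0.31 e. Next stand S1 with a charge of -0.03 e at the transition state and C9 with a charge of -0.21 e.

Now ask how far each bond has come. The breaking bond appears as S1-C9 with a bond order of 0.31, and S1-C9 has covered 75% of the way to its product bond order. Three of the changing bonds carry S1-C5 with a bond order of 1.60, C9-C2 with a bond order of 1.58 and C3-C4 with a bond order of 1.45. The remaining two stand as C2-C3 with a bond order of 1.29 and C4-C5 with a bond order of 1.34.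

The blind forecast that the transition state would be central does not hold: the saddle point is late.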